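`[F:5][C:1][F:2].CC(=O)[C:6]#[C:3]C(C)(C)C`

Two bonds have to be made in this step, C1-C6 and C1-C3, and none has to be broken. C1 is the carbon of `[F:5][C:1][F:2]`, which carries the two fluorine atoms F5 and F2 and nothing else. C6 and C3 are the two carbons of the triple bond in `CC(=O)[C:6]#[C:3]C(C)(C)C`; C6 bears the acetyl group and C3 the tert-butyl group. With both new bonds in place, C1, C6 and C3 are joined into the three-membered ring of `CC(=O)[C:6]1=[C:3](C(C)(C)C)[C:1]1([F:5])[F:2]`, and C6-C3 drops to a double bond. The labelled equation is `[F:5][C:1][F:2].CC(=O)[C:6]#[C:3]C(C)(C)C>>CC(=O)[C:6]1=[C:3](C(C)(C)C)[C@:1]1([F:5])[F:2]`. The saddle point and the minima on both sides were optimised at B3LYP-D3(BJ)/def2-SVP, and every other level enters as a single point on those structures. How high does the saddle point lie above the two separate molecules, and what does the ring closure give back? On the convention for the energies, what follows is electronic energy at B3LYP-D3(BJ)/def2-SVP in the gas phase wherever nothing else is named, with each barrier counted from the separated molecules. At the geometry's own level the step has a barrier in electronic energy above the separated molecules at B3LYP-D3(BJ)/def2-SVP in the gas phase that comes to 0.8 kcal/mol. The ring closure comes with a reaction energy in electronic energy between the separate, relaxed molecules of the two sides at B3LYP-D3(BJ)/def2-SVP in the gas phase that comes to -58.0 kcal/mol. What does the dispersion term contribute to the barrier? With that term taken away, the calculation yields a barrier in electronic energy above the separated molecules at B3LYP/def2-SVP//B3LYP-D3(BJ)/def2-SVP in the gas phase that comes to 6.2 kcal/mol. Stated as a shift, at B3LYP-D3(BJ)/def2-SVP, in electronic energy, the D3(BJ) dispersion term lowers the barrier, counted from the separated molecules, by 5.4 kcal/mol. What do the other levels make of the same step? The next level returns a barrier in electronic energy above the separated molecules at PBE0-D3(BJ)/def2-TZVP//B3LYP-D3(BJ)/def2-SVP in the gas phase that comes to 2.3 kcal/mol. As a shift, set against B3LYP-D3(BJ)/def2-SVP, PBE0-D3(BJ)/def2-TZVP//B3LYP-D3(BJ)/def2-SVP raises the barrier, counted from the separated molecules, by 1.5 kcal/mol, both in electronic energy in the gas phase. Its companion number for the whole step is a reaction energy in electronic energy between the separate, relaxed molecules of the two sides at PBE0-D3(BJ)/def2-TZVP//B3LYP-D3(BJ)/def2-SVP in the gas phase that comes to -60.2 kcal/mol. Two range-separated levels remain. For one of them the single points lead to a barrier in electronic energy above the separated molecules at ωB97X-D/6-311+G(d,p)//B3LYP-D3(BJ)/def2-SVP in the gas phase that comes to 6.5 kcal/mol. Here set against B3LYP-D3(BJ)/def2-SVP, ωB97X-D/6-311+G(d,p)//B3LYP-D3(BJ)/def2-SVP raises the barrier, counted from the separated molecules, by 5.7 kcal/mol, both in electronic energy in the gas phase. The product side is described by a reaction energy in electronic energy between the separate, relaxed molecules of the two sides at ωB97X-D/6-311+G(d,p)//B3LYP-D3(BJ)/def2-SVP in the gas phase that comes to -55.6 kcal/mol. For the remaining level the computed result is a barrier in electronic energy above the separated molecules at ωB97M-V/def2-TZVP//B3LYP-D3(BJ)/def2-SVP in the gas phase that comes to 7.5 kcal/mol. In this case set against B3LYP-D3(BJ)/def2-SVP, ωB97M-V/def2-TZVP//B3LYP-D3(BJ)/def2-SVP raises the barrier, counted from the separated molecules, by 6.7 kcal/mol, both in electronic energy in the gas phase. The step as a whole then has a reaction energy in electronic energy between the separate, relaxed molecules of the two sides at ωB97M-V/def2-TZVP//B3LYP-D3(BJ)/def2-SVP in the gas phase that comes to -51.4 kcal/mol.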